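`Br[C:1]#[N+:3][O-:9].C/[CH:7]=[N:2]/c1ccc(Cl)cc1`

Bromine sits on C1, a methyl group and a hydrogen sit on C7, and a para-chlorophenyl ring sits on N2: that is what surrounds the reacting atoms in `Br[C:1]#[N+:3][O-:9].C/[CH:7]=[N:2]/c1ccc(Cl)cc1>>C[C@H:7]1[O:9][N:3]=[C:1](Br)[N:2]1c1ccc(Cl)cc1`. The step drawn here, read from left to right, is a 1,3-dipolar cycloaddition of a nitrile oxide to an imine.

The left-hand molecule, `[O-:9][N+:3]#[C:1]Br`, is a chain of four heavy atoms: bromine, C1, N3 and O9. C1 and N3 share a triple bond, N3 carries the formal positive charge and O9 the formal negative charge. The second molecule, `C/[CH:7]=[N:2]/c1ccc(Cl)cc1`, is the imine of acetaldehyde and para-chloroaniline. N2 and C7 share a double bond, and the methyl group and the aryl ring are drawn on opposite sides of it. The chlorine stands para to N2 on the benzene ring, and no bond to it changes. The bond from C1 to bromine stays in place as well, and so does the hydrogen on C7.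

Two bonds form. C1 of the nitrile oxide joins N2 of the imine in the new bond C1-N2, and O9 joins C7 in the new bond O9-C7. C1-N3 drops to a double bond, and N2-C7 drops to a single bond. At the saddle point the reacting atoms form a ring of five atoms.

The product, `C[C@H:7]1[O:9][N:3]=[C:1](Br)[N:2]1c1ccc(Cl)cc1`, has a new ring running through C1, N2, C7, O9 and N3, with no formal charges on it. C1 now bears the bromine and a double bond to N3, N2 bears the aryl ring, and C7 is a new stereocentre holding the methyl group and the hydrogen.

On geometries from B3LYP-D3(BJ)/def2-SVP throughout: electronic energies in the gas phase, with barriers from the separated molecules. -8.7 kcal/mol: by so much this step's barrier moves from B3LYP/def2-SVP, 11.8 kcal/mol, to B3LYP-D3(BJ)/def2-SVP, 3.1 kcal/mol. Its class, 50 steps computed alike, has a median of -7.6 kcal/mol for that change, with eight of ten from -9.2 kcal/mol to -5.6 kcal/mol: this step lies inside that span. In eight of ten or more of these steps the class's median, added to the barrier at B3LYP/def2-SVP, gave the barrier at B3LYP-D3(BJ)/def2-SVP to within 2.0 kcal/mol: on a next step of the class computed alike allow for that much. This step's own sum, 4.2 kcal/mol, misses its barrier at B3LYP-D3(BJ)/def2-SVP by 1.1 kcal/mol: within the allowance; without the median added the miss is 8.7 kcal/mol; this step is itself among the 50 steps counted.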